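Which bonds have to be made and which broken in `C/[N+:8]([CH2-:9])=[CH:3]/C#N.C[C:5](C#N)=[CH2:2]>>C[N:8]1[CH2:9][C@:5](C)(C#N)[CH2:2][C@@H:3]1C#N`?

The step drawn here, read from left to right, is a 1,3-dipolar cycloaddition of an azomethine ylide to an alkene.

Two bonds form, C3-C2 and C9-C5, each joining an atom of one reactant to an atom of the other, and all four of these atoms are carbons. Nothing is drawn as a bond that breaks outright, and no atom leaves either molecule. The left side holds two molecules. The ylide `C/[N+:8]([CH2-:9])=[CH:3]/C#N` supplies C9, N8 and C3. C9 is a methylene end with the formal negative charge, N8 carries the formal positive charge and a methyl group, and C3 carries a cyano group and is double-bonded to N8. The alkene `C[C:5](C#N)=[CH2:2]` supplies C2 and C5. C2 is a methylene end, while C5 carries a methyl group and a cyano group. C2-C5 drops to a single bond. The link between N8 and C3 is drawn single on the product side. The right side holds one molecule, `C[N:8]1[CH2:9][C@:5](C)(C#N)[CH2:2][C@@H:3]1C#N`, and it carries no formal charges. C5 now has four carbon neighbours, and both C5 and C3 are drawn as stereocentres. That product is a single five-membered ring with one nitrogen in it.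

In this class two molecules become one; the two reaction energies told here are taken between the separate, relaxed molecules of the two sides, as the product side's energy less the reactant side's; a single level serves throughout, B3LYP-D3(BJ)/def2-SVP in the gas phase, for geometries and harmonic frequencies too; free energies are for ideal gases at 298.15 K, each species at 1 atm. In electronic energy the reaction energy is -53.4 kcal/mol, in free energy -34.5 kcal/mol: this step's correction comes to +18.9 kcal/mol. +15.2 kcal/mol is the entropy term by itself: two freely moving molecules have become one, which trades translation and rotation for vibration; the remaining +3.7 kcal/mol of the correction comes from zero-point energy and thermal enthalpy. Across all classes, over 22,021 computed steps in which two molecules become one (none larger than 28 non-hydrogen atoms), the corrections have their median at +18.1 kcal/mol; +16.1 kcal/mol to +19.7 kcal/mol holds four in five; where no class is known, add 18.1 kcal/mol to the electronic reaction energy and keep a margin of 2.0 kcal/mol. The margin is too narrow for some kinds of joining, though, whose correction is only about 15 kcal/mol. Narrowed to this class (449 counted steps) the median correction is +18.7 kcal/mol and four in five fall between +17.6 kcal/mol and +19.7 kcal/mol; this step's own correction lies inside that range. With the class known, add 18.7 kcal/mol to a further step's electronic reaction energy to get the one in free energy, with a margin of 1.1 kcal/mol, that range's farthest reach from its median; both margins are on the correction between the two kinds of energy, neither on the level's own error. This step by the coarser rule: -35.3 kcal/mol, against -34.5 kcal/mol from the calculation, a gap of 0.8 kcal/mol, inside that rule's margin of 2.0 kcal/mol. With the class's median instead, -53.4 kcal/mol plus 18.7 kcal/mol makes -34.7 kcal/mol, 0.2 kcal/mol away from the computed -34.5 kcal/mol, inside the class's margin of 1.1 kcal/mol; of the two the class's rule lands nearer. With the geometries unchanged, a better level, ωB97M-V/def2-TZVP, gives this step an electronic reaction energy of -61.4 kcal/mol.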